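In the nitrile ylide `Brc1ccc([C:8]#[N+:1][CH2-:7])cc1`, a phenyl ring with bromine in the para position sits on C8, and C7 is a methylene end with two hydrogens. In the nitrile `CCC[C:2]#[N:4]`, a propyl chain sits on C2, and N4 is a terminal atom with no substituent. These two molecules are drawn as giving `CCC[C:2]1=[N:4][CH2:7][N:1]=[C:8]1c1ccc(Br)cc1`. The step drawn here, read from left to right, is a 1,3-dipolar cycloaddition of a nitrile ylide to a cyano group.

The ylide is a chain of three atoms, C8, N1 and C7, with N1 in the middle. C8 is triply bonded to N1, which bears the formal positive charge, and C7, singly bonded to N1, bears the formal negative charge. The cyano group supplies the other two atoms, C2 and N4, joined by a triple bond. Two bonds form: C8-C2 joins the aryl-bearing end of the ylide to the propyl-bearing carbon of the nitrile, and C7-N4 joins the methylene end to the nitrile nitrogen. The product holds a new five-membered ring and no formal charge: C2 bears the propyl chain and a double bond to N4, C8 bears the aryl ring and a double bond to N1, and C7 is a methylene group between N4 and N1.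

Electronic energies in the gas phase, barriers from the separated molecules; both levels on geometries from B3LYP-D3(BJ)/def2-SVP. -6.2 kcal/mol: by so much this step's barrier moves from B3LYP/def2-SVP, 12.0 kcal/mol, to B3LYP-D3(BJ)/def2-SVP, 5.8 kcal/mol. The median move among 34 steps of its class computed alike is -6.2 kcal/mol; between -8.2 kcal/mol and -5.1 kcal/mol fall eight of ten moves: this step lies inside that span. For a next step of this class computed alike, add the class's median to its barrier at B3LYP/def2-SVP and allow 2.0 kcal/mol either way for the barrier at B3LYP-D3(BJ)/def2-SVP: it held in eight of ten or more of these steps. With no median added, this step's two barriers, 12.0 kcal/mol and 5.8 kcal/mol, are 6.2 kcal/mol apart; after the median is added the sum, 5.8 kcal/mol, stands 0.0 kcal/mol away, within the allowance. This step is not among the 34 steps counted.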